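`CO[c:8]1o[cH:2][cH:9][cH:5]1.C/[CH:6]=[CH:1]\C#N>>CO[C@:8]12O[C@H:2]([CH:9]=[CH:5]1)[C@@H:6](C)[C@H:1]2C#N`

As drawn, one partner is a furan that carries a methoxy group next to the ring oxygen, and the other is a short alkene with a methyl group on one end and a cyano group on the other. The product is an oxygen-bridged bicycle. Two new bonds close it, C8-C1 and C2-C6. In the calculation, where the path begins, the two partners lie side by side in one complex.

Bond by bond, the Wiberg order (IAO basis, at B3LYP-D3(BJ)/def2-SVP) at the reactant end of the path, then at the transition state, then at the product end: C8-C1 0.01, 0.18, 0.86; C2-C6 0.01, 0.59, 0.94; C5-C9 1.24, 1.55, 1.92; C8-C5 1.53, 1.25, 0.97; C9-C2 1.65, 1.22, 0.99; C1-C6 1.81, 1.29, 0.96.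

C2-C6 joins the unsubstituted furan carbon beside the ring oxygen to the methyl-bearing alkene carbon, and C8-C1 joins the methoxy-bearing furan carbon to the cyano-bearing alkene carbon. At the exo saddle point, where the reacting atoms make a ring of six, of the bonds that form or break, C2-C6, which forms, has come furthest at the transition state, 62% of its change in bond order, and C8-C1, which forms, least, 21%. Over the bonds that form or break (C8-C1 and C2-C6), and not over those that only change their order, the synchronicity at the transition state comes to 0.50; at 1 all of them would have gone through the same share of their change in bond order.

Atom by atom, the IAO charge, at B3LYP-D3(BJ)/def2-SVP, in e at the reactant end of the path, the transition state, the product end: C8 0.37, 0.43, 0.41; C5 -0.27, -0.20, -0.16; C9 -0.19, -0.16, -0.16; C2 -0.02, 0.04, 0.08; C1 -0.20, -0.31, -0.19; C6 -0.06, -0.08, -0.10.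

C1 is the alkene carbon that holds the cyano group, with C6 as its neighbour in the double bond. The computed charges show that at the transition state C1 is more negative than at the reactant end of the path, by 0.11 e, and than at the product end, by 0.12 e. Taken together, the labelled atoms bear more charge, whatever its sign, at the transition state than at either end of the path. Added up over the changing bonds that end at one atom, the Wiberg orders at the reactant end of the path, at the transition state and at the product end come to: C1 (C8-C1 and C1-C6): 1.82, 1.47, 1.82, lowest at the transition state. Lowest at the transition state, by 0.10 or more against both ends, in 95, neither lowest nor highest by that much in 5, highest in 0: that is how the sum of the orders of an atom's changing bonds stands in every 100 labelled atoms, in the steps computed for this set as this one was, that have two or more such bonds and are more negative at the transition state than at either end of the path; C1 is among the 95 with the lowest sum at the transition state.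

For the furan and the alkene to reach this saddle point, the calculation gives a barrier of 18.3 kcal/mol in electronic energy above the separated molecules at ωB97M-V/def2-TZVP//B3LYP-D3(BJ)/def2-SVP in the gas phase.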